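Student: Here is a step, `C[NH:5][C@H:4](C)/[N:1]=[CH:3]/N>>C[NH:5][C@H:3](N)/[N:1]=[CH:4]\C`: how high is its barrier, and what do I allow for on a next step of its kind?

Tutor: N5-C3 has to be made and C4-N5 has to be broken. The steps of one class all share one pattern of changing bonds between the same elements; in this step a carbon-nitrogen bond forms, a carbon-nitrogen bond breaks, a carbon-nitrogen single bond becomes a double bond and a carbon-nitrogen double bond becomes a single bond; the members are steps that start from one molecule, taken from a public data set and computed anew. Of a structure only the changing bonds, and which of them have an atom in common, decide on membership; 10 non-hydrogen atoms is the largest member's size.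

Look at the reactant, an amidine. N1 stands between two carbons. It is doubly bonded to C3, which carries one hydrogen and an amino group, and the double bond is drawn with that amino group trans to C4. C4 is a stereocentre with four different neighbours: N1, N5, a methyl group and one hydrogen. N5 is a secondary amine nitrogen, with a methyl group and one hydrogen of its own besides C4. The step hands N5 from C4 over to C3. At the saddle point the reacting atoms N5, C3, N1 and C4 form a ring of four atoms. In the same step, C3-N1 drops to a single bond and C4-N1 rises to a double bond. The product is an imine: C3 is now the stereocentre, bearing N5 beside its amino group, and C4 now bears the new double bond to N1, drawn with the methyl group cis to C3.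

Gas phase, electronic energies, barriers from the minimum at the reactant end of the path; the geometries come from B3LYP-D3(BJ)/def2-SVP. This step's barrier is 62.0 kcal/mol at M06-2X/def2-TZVP and 60.4 kcal/mol at ωB97M-V/def2-TZVP: it moves by -1.6 kcal/mol. Among the 116 steps of its class computed alike the median move is -1.6 kcal/mol; between -2.4 kcal/mol and -0.6 kcal/mol lie eight of ten: this step lies inside that span. The barrier at ωB97M-V/def2-TZVP of a next step computed alike is estimated by its barrier at M06-2X/def2-TZVP with the class's median added, give or take 1.0 kcal/mol: the sum lay that near in eight of ten or more of the steps counted. If nothing is added, this step's barrier at M06-2X/def2-TZVP is 1.6 kcal/mol off the one at ωB97M-V/def2-TZVP; the class's median added gives a sum of 60.4 kcal/mol, 0.0 kcal/mol away: within the allowance. The 116 steps counted include this step.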